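Which bonds are new and which are gone in this step, between which atoms, and how does the step stand in its class?

The reactant is the imidate `O=Cc1ccc(/[N:5]=[CH:4]/[O:8][c:6]2ccccc2)cc1`. In it, C4 carries a hydrogen, a double bond to N5 and a single bond to O8. O8 carries an unsubstituted phenyl ring, joined through the ring carbon C6, and N5 carries a benzene ring with a formyl group para to the nitrogen. The product is the formamide `O=Cc1ccc([N:5]([CH:4]=[O:8])[c:6]2ccccc2)cc1`, in which N5 carries C4, the phenyl ring and the formyl-substituted ring.

The step drawn here, read from left to right, is a Chapman rearrangement.

C6 and N5 are linked in the reactant through O8 and C4, along the chain C6, O8, C4, N5. The new bond on the product side is C6-N5, and the bond that is gone is C6-O8. C6 passes from O8 to N5. It is a ring carbon with no hydrogen, and its partners in the reactant are O8 and its two ring neighbours. O8-C4 rises to a double bond. C4-N5 drops to a single bond. In the reactant N5 has two neighbours, and in the product it has three. O8 has two neighbours in the reactant, C4 and C6, and in the product it is bonded to C4 alone, as a carbonyl oxygen. C4, with its hydrogen and that oxygen, is now a formyl carbon on nitrogen, so the product carries two formyl groups, one on N5 and one on the ring. The two structures hold the same atoms and are isomers, and neither carries a formal charge.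

Only the level of the energy changes: the geometries are those of B3LYP-D3(BJ)/def2-SVP; all energies are electronic energies in the gas phase; reaction energies are differences between the reactant and the product, each at its lowest located minimum.

The reaction energy of this step is -17.5 kcal/mol at B3LYP-D3(BJ)/def2-SVP, -17.3 kcal/mol at ωB97M-V/def2-TZVP; the shift is +0.2 kcal/mol.

Among the 151 steps counted for this class, the shift has its median at +1.2 kcal/mol; 0.0 kcal/mol to +2.1 kcal/mol holds eight of ten; among those counted, this step lies inside that span.

On a further step of the class, the class's rule gives its reaction energy at ωB97M-V/def2-TZVP as the one at B3LYP-D3(BJ)/def2-SVP plus 1.2 kcal/mol; the margin is 1.2 kcal/mol (how far the span above reaches from its median); the margin tells how well the one level can stand in for the other in this class, not how accurate either is.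

Applied to this step, the rule turns -17.5 kcal/mol into -16.3 kcal/mol (plus 1.2 kcal/mol); at ωB97M-V/def2-TZVP the calculation gives -17.3 kcal/mol, a gap of 1.0 kcal/mol, inside the margin.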